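What barrier and which bond lengths at the transition state belong to the step `CC(C)N1C(/C(SC1=O)=C/c1c(OC)c[c:8]([O-:1])c(CC=C)c1)=O.C([CH2:6][Br:7])=C>>c1(cc([c:8]([O:1][CH2:6]C=C)cc1OC)CC=C)/C=C1/C(N(C(C)C)C(=O)S1)=O.[Br-:7]`? The forecaster could see the structures, the bonds that change and what was asked, and it could see no number of the calculation. In the substrate, O1 carries the negative charge and is bonded to the ring carbon C8. In the allyl bromide, C6 bears Br7. O1-C6 forms and C6-Br7 breaks, and Br7 appears in the products as bromide. The change drawn is an SN2 attack on an alkyl halide by an aryloxide.

The forecaster reasoned that the benzylidene carbon para to O1 would spread the charge through the ring and the exocyclic double bond into the adjacent carbonyl group. It judged the anion to be strongly stabilized and a weak nucleophile. Substitution should then be close to thermoneutral, and the charge would have to gather on O1 in the transition structure. Both effects should raise the barrier compared with simple phenoxide. On the other side, the forecaster reasoned that the vinyl group's pi system would stabilize the transition state and that bromide would be a good leaving group. The forecaster judged the barrier from the balance of these factors. The forecaster reasoned that a step close to thermoneutral would have a fairly central transition state. The weak nucleophile should shift it slightly late. The forecaster guessed both lengths from that picture.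

The source of the structures and energies is OrbMol v2 (a neural network potential). Barriers count from the partners' complex, as gas-phase electronic energy, unless said otherwise. For this step the calculation arrives at a barrier that comes to 16.6 kcal/mol. The blind guess of 14.0 kcal/mol for the barrier lay 2.6 kcal/mol too low. The path started from a single initial conformer.

Now the geometry around C6. The computed saddle point shows O1-C6-Br7 at 166° at the saddle point. GFN2-xTB supplied charges and Wiberg bond orders. The three bonds around the reacting oxygen and carbon carry C8-O1 with a bond order of 1.34 at the saddle, O1-C6 with a bond order of 0.33 and C6-Br7 with a bond order of 0.42. The pair O1 and C6 shows O1-C6 at 1.44 Å at the end of the path and an O1-C6 distance of 2.00 Å at the saddle point. The guess of 2.00 Å for O1-C6 was right to the printed digit. The computed structures give the pair C6 and Br7 a C6-Br7 distance of 1.97 Å at the path's start and a C6-Br7 distance of 2.54 Å in the transition structure. The forecast of 2.36 Å for C6-Br7 turned out 0.18 Å too short. The potential imitates ωB97M-V with def2-TZVPD.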